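`COC[C:9]1=[C:6](Cl)[C@@H:2]2CC[C@H:7]1[C:4]2=[O:1]`

Two bonds, C2-C4 and C7-C4, are at stake in this step: `COC[C:9]1=[C:6](Cl)[C@@H:2]2CC[C@H:7]1[C:4]2=[O:1]>>COC[C:9]1=[CH:7]CC[CH:2]=[C:6]1Cl.[C-:4]#[O+:1]`.

As drawn, from left to right, this step is a cheletropic loss of carbon monoxide from a cyclic ketone to a diene.

What is the molecule on the left? It is a bicyclic ketone: a six-membered carbocycle with a single carbonyl carbon bridging two of its ring atoms. That carbon, C4, carries O1 and is bonded to C2 and C7, each of which bears one hydrogen. Two links run between C2 and C7: one through two methylene groups, the other through C6 and C9, which share a double bond.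

What sits on C6 and C9? C6 bears chlorine, and C9 bears a methoxymethyl group.

What stands on the right? There are two molecules: carbon monoxide, made up of C4 and O1, and a six-membered ring diene that holds the other labelled carbons.

Which bonds are gone, and which are new? C2-C4 breaks and C7-C4 breaks, leaving O1 as the one partner of C4. The right side joins no pair of atoms that stands apart on the left. C2-C6 rises to a double bond, C9-C7 rises to a double bond, and C6-C9 drops to a single bond. C4-O1 is drawn double on the left and triple on the right.

How is the diene arranged? C2 and C7 are its terminal carbons, and C6 and C9, with their chlorine and methoxymethyl group, are its inner two.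

By reaction energy is meant the difference between the separate, relaxed molecules of the two sides; electronic energies in the gas phase are used throughout; the two levels differ in how the energy is computed, not in the structures: the geometries are those of B3LYP-D3(BJ)/def2-SVP.

From M06-2X/def2-TZVP to ωB97M-V/def2-TZVP this step's reaction energy goes from 6.2 kcal/mol to 8.7 kcal/mol: the reaction energy shifts by +2.5 kcal/mol.

In this class, with 454 steps counted, the median shift is +1.8 kcal/mol, with eight of ten between +1.0 kcal/mol and +2.6 kcal/mol; this step, one of those counted, lies inside that span.

With a further step of this class in hand, the reaction energy at ωB97M-V/def2-TZVP is estimated as the one at M06-2X/def2-TZVP plus 1.8 kcal/mol, usually to within 0.8 kcal/mol, as far as that span reaches from the median; what the margin covers is the shift's spread among the counted steps, not the error of either level.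

On this step: 6.2 kcal/mol plus 1.8 kcal/mol gives 8.0 kcal/mol, where ωB97M-V/def2-TZVP gives 8.7 kcal/mol, 0.7 kcal/mol away, inside the margin.

How often such an estimate holds was counted on some computed cases of the class; for further cases it may hold less often.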